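Bonds to make and to undo, read off `C[C:6](C)=[C:7]=O.CO[C:4]#[C:1]C>>CO[C:4]1=[C:1](C)[C:6](C)(C)[C:7]1=O`: C6-C1 and C7-C4 have to form, while C6-C7 and C4-C1 each have to give up one bond.

As drawn, from left to right, this step is a [2+2] cycloaddition of a ketene with an alkyne to a cyclobutenone.

Now the partners, one at a time. The ketene `C[C:6](C)=[C:7]=O` is dimethylketene, a chain of C6, C7 and oxygen joined by two double bonds. C6 carries two methyl groups and no hydrogen. C7 has just two neighbours, C6 and the oxygen, and carries no substituent at all. The alkyne `C[C:1]#[C:4]OC` is an unsymmetrical one, with a different group on each end of the triple bond: C4 carries a methoxy group through its oxygen, and C1 carries a methyl group. Neither molecule has a formal charge, and neither has a hydrogen on a reacting atom.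

The pairing as drawn is specific. C6, the dimethyl carbon of the ketene, forms its new bond to C1, the methyl end of the alkyne. C7, the central ketene carbon, forms its new bond to C4, the methoxy end. Two bonds form, and nothing breaks outright: C6-C7 drops to a single bond, and C4-C1 goes from triple to double. Each partner comes in whole, with no atom lost, and the product has all eight carbons and both oxygens.

New in `CO[C:4]1=[C:1](C)[C:6](C)(C)[C:7]1=O` is a four-membered carbon ring, with C7 as its ketone carbon, C6 as a saturated carbon bearing both methyl groups, and the double bond between C4 and C1.

On geometries from B3LYP-D3(BJ)/def2-SVP throughout: electronic energies in the gas phase, with barriers from the separated molecules.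

This step's barrier is 21.4 kcal/mol at M06-2X/def2-TZVP and 20.4 kcal/mol at ωB97M-V/def2-TZVP: it moves by -1.0 kcal/mol.

Over 65 steps of the class, computed alike, that change has a median of -0.9 kcal/mol; its middle eight tenths run from -1.5 kcal/mol to 0.0 kcal/mol: this step lies inside that span.

For a next step of this class computed alike: add the class's median to the barrier at M06-2X/def2-TZVP and allow for 0.9 kcal/mol: in eight of ten or more of these steps the sum lay that near the barrier at ωB97M-V/def2-TZVP.

For this step the sum is 20.5 kcal/mol and the barrier at ωB97M-V/def2-TZVP 20.4 kcal/mol: 0.1 kcal/mol apart, within the allowance; taken as it is, the barrier at M06-2X/def2-TZVP misses that at ωB97M-V/def2-TZVP by 1.0 kcal/mol; this step is itself among the 65 steps counted.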